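What has to happen to the bonds when this nitrile oxide meets this nitrile, and how far does the barrier of the step depend on the kind of calculation?

Take the labels from the reaction as drawn, `C[C:9]#[N+:3][O-:4].CN(C)C(=O)[C:8]#[N:6]>>CN(C)C(=O)[c:8]1[o:4][n:3][c:9](C)[n:6]1`: the bonds to be made are C9-N6 and O4-C8, and the two drawn triple bonds to be given up are C9-N3 and N6-C8. The step drawn here, read from left to right, is a 1,3-dipolar cycloaddition of a nitrile oxide to a nitrile.

Start with the molecule on the left, the nitrile oxide `C[C:9]#[N+:3][O-:4]`. Its reacting atoms form a chain of three: C9 is joined to N3 by a triple bond, and N3 is joined to O4 by a single bond. As drawn, N3 carries the formal positive charge and O4 the formal negative one. O4 is the end of the chain and bears nothing further, and C9 bears a methyl group. The partner, the nitrile `CN(C)C(=O)[C:8]#[N:6]`, brings two reacting atoms, C8 and N6, joined by a triple bond. N6 is the end of that molecule and bears nothing further. C8 bears the carbonyl carbon of a dimethylamide group, whose nitrogen holds two methyl groups.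

C9 takes up the new bond to N6 at one end of the chain, and O4 takes up the new bond to C8 at the other. C9-N3 goes from a triple bond to a bond of the new ring, and N6-C8 does the same. Neither of them breaks. The product `C[c:9]1[n:3][o:4][c:8](C(=O)N(C)C)[n:6]1` is an oxadiazole: a new five-membered ring in which O4 lies between N3 and C8 and N6 lies between C9 and C8, with C9 bearing the methyl group, C8 bearing the dimethylamide group, and the formal charges gone.

Counted from the separated molecules: electronic energies, gas phase, geometries from B3LYP-D3(BJ)/def2-SVP throughout. From B3LYP/def2-SVP to B3LYP-D3(BJ)/def2-SVP this step's barrier goes from 13.1 kcal/mol to 8.0 kcal/mol: by -5.1 kcal/mol. Its class, 63 steps computed alike, has a median of -4.9 kcal/mol for that change, with eight of ten from -5.7 kcal/mol to -4.2 kcal/mol: this step lies inside that span. For a next step of this class computed alike: add the class's median to the barrier at B3LYP/def2-SVP and allow for 0.8 kcal/mol: in eight of ten or more of these steps the sum lay that near the barrier at B3LYP-D3(BJ)/def2-SVP. On this step itself 13.1 kcal/mol with the median added gives 8.2 kcal/mol, 0.2 kcal/mol from the 8.0 kcal/mol at B3LYP-D3(BJ)/def2-SVP: within that allowance; taken as it is, the barrier at B3LYP/def2-SVP misses that at B3LYP-D3(BJ)/def2-SVP by 5.1 kcal/mol; this step is one of the 63 steps counted.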